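When this sulfonylated pyrrole meets this imine, how high is the barrier on the exo path and on the endo path?

Good question, and we can begin with the drawings before any energy comes in. The ring partner is `CS(=O)(=O)n1[cH:6][cH:3][cH:2][cH:4]1`. Its nitrogen carries a methylsulfonyl group, and C6 and C4 are the two ring carbons joined to that nitrogen, each bearing one hydrogen. The other partner is `CC/[CH:7]=[N:1]/C`. Here C7 carries an ethyl group and a hydrogen, N1 carries a methyl group, and a double bond joins the two atoms.

Now put the partners together as `CS(=O)(=O)n1[cH:6][cH:3][cH:2][cH:4]1.CC/[CH:7]=[N:1]/C>>CC[C@@H:7]1[C@@H:6]2N(S(C)(=O)=O)[C@@H:4]([CH:2]=[CH:3]2)[N:1]1C`. Two bonds form, C6-C7 and C4-N1. C7-N1 drops to a single bond, C3-C2 rises to a double bond, and C6-C3 and C2-C4 each drop to a single bond. The sulfonylated nitrogen ends up as a bridge between C6 and C4.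

Where is the fork, then? Both paths make the same bonds, and they differ in their stereochemistry, exo or endo, a name that goes by the ethyl group on C7. The exo path leads to `CC[C@@H]1[C@H]2C=C[C@@H](N1C)N2S(C)(=O)=O`, and the endo path leads to `CC[C@@H]1[C@@H]2C=C[C@H](N1C)N2S(C)(=O)=O`. On both, the reacting atoms form a ring of six atoms at the transition state.

What could one foresee from the structures alone? The forecaster reasoned that neither group on the imine carried a pi system to reward an endo approach. It reasoned that the choice would rest on the room around the sulfonyl group. It expected that putting the ethyl group on the roomier side and the nitrogen substituent away from the sulfonyl oxygens would ask slightly less distortion of both partners. The forecaster judged that the exo path would have the lower barrier. It guessed a figure for the gap as well.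

The level is ωB97M-V/def2-TZVP//B3LYP-D3(BJ)/def2-SVP in the gas phase, the energies are given in electronic energy and a barrier is counted from the separated molecules, unless something else is named. The blind forecast that the exo path would have the lower barrier holds: the barrier in electronic energy above the separated molecules at ωB97M-V/def2-TZVP//B3LYP-D3(BJ)/def2-SVP in the gas phase on the endo path, 36.8 kcal/mol, is higher than that on the exo path, 35.4 kcal/mol. As to the size of the difference, the blind forecast of 1.5 kcal/mol for the gap by which the exo path would lie below the other, both barriers taken in electronic energy above the separated molecules at ωB97M-V/def2-TZVP//B3LYP-D3(BJ)/def2-SVP in the gas phase, came out 0.1 kcal/mol too large, which counts as a hit.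

Let us now look inside the two saddle points, bond by bond. The bond orders are of Wiberg's kind, in the IAO basis, at B3LYP-D3(BJ)/def2-SVP. The exo transition state has C6-C7 at 1.87 Å and C4-N1 at 2.17 Å at the exo transition state, and there at the exo transition state, C6-C7 is further along than C4-N1. Turning to the endo path, the optimised structure has C6-C7 at 1.92 Å and C4-N1 at 2.15 Å at the endo transition state. As for where each saddle point stands on its path, the transition state is central in both paths.

Now place the two barriers side by side: the barrier in electronic energy above the separated molecules at ωB97M-V/def2-TZVP//B3LYP-D3(BJ)/def2-SVP in the gas phase of the endo path lies 1.4 kcal/mol above that of the exo path. In the calculation, the exo path is favoured over the endo path, of the paths computed.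

What tells the two transition states apart? Start with the carbon-carbon contact: C6-C7 at the exo transition state, 1.87 Å, is shorter than that bond at the endo transition state, 1.92 Å. For the remaining measures of progress, the two paths are about the same in the C4-N1 distance, the share of its change in bond order that C6-C7 has made and the share of its change in bond order that C4-N1 has made, all at the transition state. Next, look at the two products: the reaction energy in electronic energy between the separate, relaxed molecules of the two sides at ωB97M-V/def2-TZVP//B3LYP-D3(BJ)/def2-SVP in the gas phase on the exo path, 2.1 kcal/mol, and that on the endo path, 2.5 kcal/mol, are about the same. A last comparison of barriers comes from the method used for the geometries: the barrier in electronic energy above the separated molecules at B3LYP-D3(BJ)/def2-SVP in the gas phase on the endo path, 32.4 kcal/mol, is higher than that on the exo path, 30.0 kcal/mol.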